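`c1c(Cl)cc[c:5](c1CN1C(=[O:8])c2c(C1=O)cccc2)[NH:2][C:4]([c:3]1[n:7]cccn1)=[O:1]`

The bond that moves is C4-N2, the link between the amide carbonyl carbon and its nitrogen. Here is the whole molecule: `c1c(Cl)cc[c:5](c1CN1C(=[O:8])c2c(C1=O)cccc2)[NH:2][C:4]([c:3]1[n:7]cccn1)=[O:1]`. No bond forms or breaks: this is a turn around the carbon-nitrogen bond in an N-aryl amide. On C4 sit O1 and C3, and C3 is a pyrimidine ring carbon lying between two ring nitrogens, one of them N7. On N2 sit H2 and C5, and C5 belongs to a benzene ring with a chlorine opposite it. The ring carbon beside C5 carries a methylene group, which leads to the nitrogen of a phthalimide. That imide nitrogen has a carbonyl group on each flank, and O8 is one of the two carbonyl oxygens. As C4-N2 turns, O1 and C3 swing past H2 and C5, and the pyrimidine and the phthalimide arm travel on opposite ends of the moving bond. The geometries and energies were produced by OrbMol v2 (a neural network potential).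

The drawing leaves plenty open. Which neighbour shares the side of O1 at each end? Does N2 stay flat on the way over, or does it fold? What happens to C4-N2 at the top? H2 has two possible partners, N7 and O8, and which one does it sit near at each point? Does the pyrimidine stay put? How tall is the barrier, and is the end level with the start?

First, the ends of the motion. The side of O1 is held by C5 in the starting form and by H2 in the final form. The dihedral angle O1-C4-N2-H2 runs from about 175° in the starting form to 59° at the top of the barrier and to about -10° in the final form. At the top of the barrier the torsion angle O1-C4-N2-C5 comes to -67°; it is about 0° in the starting form and about 175° in the final form. At the top of the barrier C5 and H2 straddle the carbonyl plane and lean toward O1.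

Now the amide core. C4-N2 is 1.36 Å in the starting form, 1.44 Å at the top of the barrier and 1.37 Å in the final form. C4-O1 runs from 1.21 Å through 1.20 Å at the top of the barrier to 1.21 Å. The sum of the three bond angles at N2 goes from 360° in the starting form to about 335° at the top of the barrier and to 360° in the final form.

Next, follow H2 as it travels between the pyrimidine and the phthalimide. H2···N7 runs from 2.2 Å through 3.6 Å at the top of the barrier to 4.3 Å. The contact H2···O8 runs from 3.0 Å through 2.1 Å at the top of the barrier to 2.4 Å.

Then the pyrimidine. C4-C3 turns as well on the way: the departure from flat about C4-C3 goes from about 5° through about 30° at the top of the barrier to about 65°.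

Just one of the two ways over the top was calculated. All the shapes above belong to the one path that was followed. The potential approximates ωB97M-V with def2-TZVPD.

That leaves the energies. The zero is the starting minimum, in gas-phase electronic energy. The turn about C4-N2 costs a barrier of 17.7 kcal/mol. One initial conformer lies behind the barrier. The end lies at 0.7 kcal/mol against the start, which counts as level.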